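`O=[C:5]1[CH2:9]/[C:3](=C\OC(F)(F)F)[O:7]1`

Which of the bonds C9-C3, C5-O7, C9-C5 and O7-C3 are made or broken in `O=[C:5]1[CH2:9]/[C:3](=C\OC(F)(F)F)[O:7]1>>O=[C:5]=[CH2:9].FC(F)(F)OC=[C:3]=[O:7]`, and what barrier does this step have? As drawn, from left to right, this step is a [2+2] cycloreversion of a 4-alkylidene beta-lactone to two ketenes.

C9-C3 and C5-O7 are the two bonds that break. No bond forms between atoms that are unbonded in the reactant. C9-C5 rises to a double bond, and O7-C3 rises to a double bond. The reactant `O=[C:5]1[CH2:9]/[C:3](=C\OC(F)(F)F)[O:7]1` is one molecule with a four-membered ring, made up of C5, C9, C3 and O7 in that order around the ring. C5 is the carbonyl carbon of the lactone: it carries a doubly bonded oxygen outside the ring and has C9 and O7 as its ring neighbours. C9 is a methylene carbon with two hydrogens, set between C5 and C3. C3 is bonded to C9 and to the ring oxygen O7, and outside the ring it has a carbon-carbon double bond to an unlabelled carbon. That carbon bears one hydrogen and a trifluoromethoxy group, whose oxygen joins it to a carbon with three fluorines. The two breaking bonds lie opposite each other in the ring: C9-C3 joins one pair of ring atoms, C5-O7 the other, and these pairs share no atom. As drawn, the carbonyl bond at C5, the double bond outside the ring at C3 and the trifluoromethoxy group stay as they are. The ring is gone in the products, which are two molecules: `[CH2:9]=[C:5]=O`, the ketene in which C5 bears its oxygen and the methylene carbon C9, and `[O:7]=[C:3]=COC(F)(F)F`, the ketene in which C3 bears O7 and the carbon with the trifluoromethoxy group.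

Both barriers are electronic energies in the gas phase, counted from the reactant at its lowest located minimum, on geometries from B3LYP-D3(BJ)/def2-SVP. This step's barrier is 44.1 kcal/mol at B3LYP-D3(BJ)/def2-SVP and 39.9 kcal/mol at B3LYP-D3(BJ)/def2-TZVP: it moves by -4.2 kcal/mol. In its class, 42 steps computed alike, the same change comes to -4.1 kcal/mol in the median and to between -4.5 kcal/mol and -3.4 kcal/mol in eight of ten: this step lies inside that span. What to allow for on a next step of this class computed alike: 0.7 kcal/mol around the barrier at B3LYP-D3(BJ)/def2-SVP with the class's median added, as in eight of ten or more of these steps. On this step itself 44.1 kcal/mol with the median added gives 40.0 kcal/mol, 0.1 kcal/mol from the 39.9 kcal/mol at B3LYP-D3(BJ)/def2-TZVP: within that allowance; without the median added the miss is 4.2 kcal/mol; this step is itself among the 42 steps counted.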